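The bonds to be made and broken stand in `COC(=O)C[C:6]#[N+:7][S-:4].O=C[CH:1]=[CH2:8]>>COC(=O)C[C:6]1=[N:7][S:4][C@H:1](C=O)[CH2:8]1`: C6-C8 and S4-C1 form, and no bond breaks. C6-N7 drops to a double bond and C8-C1 drops to a single bond. As drawn, from left to right, this step is a 1,3-dipolar cycloaddition of a nitrile sulfide to an alkene.

The nitrile sulfide is `COC(=O)C[C:6]#[N+:7][S-:4]`. Its chain of three atoms runs from C6 through N7 to S4. As drawn, N7 carries a formal positive charge, S4 carries a formal negative charge, and C6-N7 is a triple bond. C6 bears a methylene group, and that methylene group bears a methyl ester. S4 is the terminal atom of the chain, bonded to N7 alone.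

The alkene is `O=C[CH:1]=[CH2:8]`, and its double bond joins C1 to C8. C8 is a methylene end, with two hydrogens and no other group. C1 bears one hydrogen and the formyl group, whose carbon is bonded directly to C1. The two ends of the alkene therefore differ as drawn: the formyl-bearing C1 is joined to sulfur, and the methylene end C8 is joined to carbon.

The product, `COC(=O)C[C:6]1=[N:7][S:4][C@H:1](C=O)[CH2:8]1`, holds a new five-membered ring, closed through C6-C8 and S4-C1, and it carries no formal charges. C1 is now a stereocentre, drawn as one configuration, with the formyl group, S4, C8 and one hydrogen on it. C6 bears the ester-carrying side chain outside the ring. In the transition state of this step, the formyl group's carbonyl is s-cis to the reacting C8-C1 double bond.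

Electronic energies in the gas phase, barriers from the complex of the two partners; both levels on geometries from B3LYP-D3(BJ)/def2-SVP. A complex of the two molecules lies 10.0 kcal/mol below them at B3LYP-D3(BJ)/def2-SVP, and the saddle point 2.6 kcal/mol below them: counted from the separated molecules the barrier would be negative, so the barriers here count from the complex. The depth of the complex is no sharp number here: in a double-zeta basis close partners borrow each other's basis functions, and that lowers both the complex and the transition state by a few kcal/mol against the separated molecules. From B3LYP-D3(BJ)/def2-SVP to B3LYP-D3(BJ)/def2-TZVP this step's barrier goes from 7.4 kcal/mol to 7.8 kcal/mol: by +0.4 kcal/mol. For that change the class's median is +0.7 kcal/mol over 667 steps computed alike; eight of ten lie between +0.1 kcal/mol and +1.1 kcal/mol; this step lies inside that span. What to allow for on a next step of this class computed alike: 0.6 kcal/mol around the barrier at B3LYP-D3(BJ)/def2-SVP with the class's median added, as in eight of ten or more of these steps. This step's own sum, 8.1 kcal/mol, misses its barrier at B3LYP-D3(BJ)/def2-TZVP by 0.3 kcal/mol: within the allowance; with nothing added the two barriers lie 0.4 kcal/mol apart; this step is itself among the 667 steps counted.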